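The ring of atoms in which the bonds change has to be read from the reaction as drawn: `Br[c:2]1o[cH:7][cH:3][cH:5]1.C[C:9](C(=O)C(F)(F)F)=[CH2:4]>>C[C@@:9]1(C(=O)C(F)(F)F)[C@H:7]2O[C@:2](Br)([CH:5]=[CH:3]2)[CH2:4]1`. The reacting atoms form a ring of six atoms: C2, C5, C3 and C7 of `Br[c:2]1[cH:5][cH:3][cH:7]o1`, with C9 and C4 of `[CH2:4]=[C:9](C)C(=O)C(F)(F)F`. C2 carries the bromine, C9 carries the methyl and trifluoroacetyl groups, and C4 is the methylene end. The ring oxygen joins C2 and C7 in the reactant and still joins them in the product. What must change? C2-C4 forms and C7-C9 forms. C4-C9 drops to a single bond, as do C2-C5 and C3-C7, while C5-C3 rises to a double bond. The step drawn here, read from left to right, is a Diels-Alder reaction. The saddle point is endo, with trifluoroacetyl as the reference group, and s-cis.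

How high is this saddle point? A barrier quoted bare leaves open what was counted, from where, and by which method. Those terms come first: unless something else is named, barriers are counted from the separated molecules and given in electronic energy, in the gas phase, at ωB97M-V/def2-TZVP//B3LYP-D3(BJ)/def2-SVP. On these terms the calculation finds a barrier that comes to 16.4 kcal/mol above the separated molecules, in electronic energy at ωB97M-V/def2-TZVP//B3LYP-D3(BJ)/def2-SVP in the gas phase.

What happens once vibrations enter the count? Zero-point energy brings a barrier that comes to 17.5 kcal/mol above the separated molecules, in electronic energy with zero-point energy at ωB97M-V/def2-TZVP//B3LYP-D3(BJ)/def2-SVP in the gas phase. The next kind of energy to ask about is enthalpy, which gives a barrier that comes to 17.0 kcal/mol above the separated molecules, in enthalpy at ωB97M-V/def2-TZVP//B3LYP-D3(BJ)/def2-SVP in the gas phase. Free energy then yields a barrier that comes to 31.5 kcal/mol above the separated molecules, in free energy (harmonic, 1 atm) at ωB97M-V/def2-TZVP//B3LYP-D3(BJ)/def2-SVP in the gas phase.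

How are the soft vibrations handled in that figure? The treatment of low modes after Grimme gives each vibration an entropy between that of a harmonic oscillator and that of a free rotor, closer to the rotor the softer the vibration, while zero-point energy and enthalpy stay harmonic. Applied here, it produces a barrier that comes to 32.0 kcal/mol above the separated molecules, in free energy (low modes after Grimme, 1 atm) at ωB97M-V/def2-TZVP//B3LYP-D3(BJ)/def2-SVP in the gas phase.

What does the standard state do to these two free energies? The harmonic one becomes a barrier that comes to 29.6 kcal/mol above the separated molecules, in free energy (harmonic, 1 M) at ωB97M-V/def2-TZVP//B3LYP-D3(BJ)/def2-SVP in the gas phase. The other becomes a barrier that comes to 30.1 kcal/mol above the separated molecules, in free energy (low modes after Grimme, 1 M) at ωB97M-V/def2-TZVP//B3LYP-D3(BJ)/def2-SVP in the gas phase.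

Does the method matter as well, with the structures left untouched? Side by side, with the saddle point and the minima on both sides kept as optimised at B3LYP-D3(BJ)/def2-SVP, the barrier in electronic energy above the separated molecules in the gas phase comes to 10.6 kcal/mol at B3LYP-D3(BJ)/def2-SVP, 12.6 kcal/mol at M06-2X/6-31G(d), 16.9 kcal/mol at M06-2X/def2-TZVP, 18.6 kcal/mol at ωB97X-D/def2-TZVP and 16.4 kcal/mol at ωB97M-V/def2-TZVP. Each value can also be set against the level of the geometry itself. The first comparison runs as follows: from B3LYP-D3(BJ)/def2-SVP to M06-2X/6-31G(d)//B3LYP-D3(BJ)/def2-SVP the barrier, counted from the separated molecules, rises by 2.0 kcal/mol; both barriers are in electronic energy in the gas phase. The second comparison comes next: from B3LYP-D3(BJ)/def2-SVP to M06-2X/def2-TZVP//B3LYP-D3(BJ)/def2-SVP the barrier, counted from the separated molecules, rises by 6.3 kcal/mol; both barriers are in electronic energy in the gas phase. The third completes the set: from B3LYP-D3(BJ)/def2-SVP to ωB97X-D/def2-TZVP//B3LYP-D3(BJ)/def2-SVP the barrier, counted from the separated molecules, rises by 8.0 kcal/mol; both barriers are in electronic energy in the gas phase.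

Where does the step lead? The level of the geometry gives a reaction energy of -3.3 kcal/mol between the minima at the two ends of the path, in electronic energy at B3LYP-D3(BJ)/def2-SVP in the gas phase. The home level gives a reaction energy of -11.0 kcal/mol between the minima at the two ends of the path, in electronic energy at ωB97M-V/def2-TZVP//B3LYP-D3(BJ)/def2-SVP in the gas phase.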